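`C[C:5]([CH3:2])=[CH:10][N-:7][N+:9]#[C:3]c1cc(F)cc(F)c1`

Notes to self, drawing first. C3, the nitrile carbon, carries a phenyl ring with a fluorine at both meta positions, and C2 is one of two methyl carbons on C5. The step as drawn: `C[C:5]([CH3:2])=[CH:10][N-:7][N+:9]#[C:3]c1cc(F)cc(F)c1>>C[C:5](=[CH2:2])/[CH:10]=[N:7]\[N:9]=[CH:3]\c1cc(F)cc(F)c1`. The step drawn here, read from left to right, is a [1,6] shift of hydrogen from a methyl group, cis to the dipole on the far carbon of the vinyl group, to the nitrile carbon of an N-vinyl nitrile imine, giving an azine. This shift is one of two rival steps of this nitrile imine, and this calculation does not show it to beat the other, ring closure to a 4H-pyrazole.

Left side: one molecule, the nitrile imine, with a formal negative charge on N7, a formal positive charge on N9, and a triple bond between N9 and C3. Right side: one molecule again, the azine, an isomer of the left side, with no formal charge anywhere. The two reacting carbons, C2 and C3, are the ends of a six-atom chain: C2, C5, C10, N7, N9, C3. The new bond on the product side is H2-C3; the bond that is gone is H2-C2. C3 starts with no hydrogen on it and ends with the former H2 as its one hydrogen, next to the aryl ring. C2 starts as a methyl carbon holding H2 and ends as a methylene end with two hydrogens. Along the chain the drawn bonds change as well: C2-C5 rises to a double bond, C5-C10 drops to a single bond, C10-N7 rises to a double bond, and N9-C3 goes from triple to double.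

A reaction energy here is the product side's energy less the reactant side's, taken between the reactant and the product, each at its lowest located minimum; the geometries, the harmonic frequencies and the energies all come from one level, B3LYP-D3(BJ)/def2-SVP in the gas phase; the class is one in which one molecule becomes another. The electronic reaction energy of this step, -20.5 kcal/mol, becomes -19.4 kcal/mol with zero-point energy: the correction amounts to +1.1 kcal/mol. Every vibration keeps some energy even at absolute zero, its zero-point energy, and the correction is the change of that energy; the number of molecules stays the same, so no free motion is traded for vibration: the correction comes from vibrations that have grown stiffer or softer. Leaving the class aside and counting all 17,607 computed steps in which one molecule becomes another, none larger than 26 non-hydrogen atoms, the median of the corrections is 0.0 kcal/mol and four in five fall between -0.9 kcal/mol and +1.9 kcal/mol; for a step whose class is not counted, that gives the rule by the count of molecules: the electronic reaction energy as it stands, margin 1.9 kcal/mol. In this class by itself 99 steps are counted: a median correction of +0.7 kcal/mol, with four in five from +0.3 kcal/mol to +1.0 kcal/mol; this step lies over that range. The class's own rule puts the reaction energy with zero-point energy of a further step of the class at its electronic reaction energy plus 0.7 kcal/mol, margin 0.4 kcal/mol (how far that range reaches from its median: at least four in five of the counted steps stay within that margin); a margin here is on the correction alone, not on the reaction energy's own accuracy; this class's margin exceeds half of its median correction (0.4 kcal/mol against 0.7 kcal/mol): four in five counted steps are corrected the same way, by anything from +0.3 kcal/mol to +1.0 kcal/mol, so the class's rule gives the sign rather than the amount. This step by the count of molecules: -20.5 kcal/mol unchanged, against -19.4 kcal/mol from the calculation, a gap of 1.1 kcal/mol, inside the count's margin of 1.9 kcal/mol. The class's rule on this step: -20.5 kcal/mol plus 0.7 kcal/mol gives -19.8 kcal/mol, which lies 0.4 kcal/mol from the computed -19.4 kcal/mol, inside the class's margin of 0.4 kcal/mol; on this step the class's rule is the closer of the two; since the class's margin is the longer side of the class's range, a step beyond the end nearer the median can still lie inside that margin.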